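Which groups sit on the reacting atoms of this step? The step is drawn as `C/[CH:9]=[CH:2]/[CH:1]=[CH:5]/C#N.N#C[C:6]#[CH:3]>>C[C@@H:9]1[CH:2]=[CH:1][C@H:5](C#N)[C:6](C#N)=[CH:3]1`. The step drawn here, read from left to right, is a Diels-Alder reaction with an alkyne as the dienophile.

In the diene `C/[CH:9]=[CH:2]/[CH:1]=[CH:5]/C#N`, the chain C9, C2, C1, C5 holds two double bonds, C9-C2 and C1-C5. C9, at one end, carries a methyl group and one hydrogen. C5, at the other end, carries a cyano group and one hydrogen. C2 and C1 each carry one hydrogen. The alkyne `[CH:3]#[C:6]C#N` has its triple bond between C3 and C6: C6 carries a cyano group, and C3 carries a hydrogen.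

What stands on the product side? The product `C[C@@H:9]1[CH:2]=[CH:1][C@H:5](C#N)[C:6](C#N)=[CH:3]1` is one molecule, a six-membered carbon ring running C9, C2, C1, C5, C6, C3, with two double bonds in it. C9 and C5 are drawn as stereocentres.

Which bonds are new, and which are gone? Two bonds form, C9-C3 and C5-C6. The methyl-bearing end of the diene is now joined to the hydrogen-bearing carbon of the alkyne, and the cyano-bearing end to the cyano-bearing carbon. C9-C2 drops to a single bond. C1-C5 drops to a single bond. C2-C1 rises to a double bond. C3-C6, triple in the alkyne, drops to a double bond.

Reaction energies are differences between the separate, relaxed molecules of the two sides; all energies are electronic energies in the gas phase; one set of geometries, optimised at B3LYP-D3(BJ)/def2-SVP, serves both levels. This step's reaction energy is -55.6 kcal/mol at B3LYP-D3(BJ)/def2-SVP and -49.6 kcal/mol at B3LYP-D3(BJ)/def2-TZVP: a shift of +6.0 kcal/mol. Among the 121 steps counted for this class, the median shift is +5.7 kcal/mol, with eight of ten between +4.9 kcal/mol and +8.3 kcal/mol; among those counted, this step lies inside that span. With a further step of this class in hand, the estimate of the reaction energy at B3LYP-D3(BJ)/def2-TZVP is the value at B3LYP-D3(BJ)/def2-SVP plus 5.7 kcal/mol, usually to within 2.6 kcal/mol, that span's farthest reach from its median; that margin is on the change of level alone. For this step the rule yields -55.6 kcal/mol plus 5.7 kcal/mol, that is -49.9 kcal/mol, where B3LYP-D3(BJ)/def2-TZVP gives -49.6 kcal/mol, 0.3 kcal/mol away, inside the margin.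

How often such an estimate holds was counted on some computed cases of the class; for further cases it may hold less often.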